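In `C=CC[N+:5](=[CH2:9])[O-:6]` the carbon C9 is an unsubstituted methylene end doubly bonded to N5, which carries the formal positive charge, an allyl group and the negatively charged O6. In `FC(F)(F)[CH:1]=[CH2:4]` the alkene carbon C1 bears the trifluoromethyl group, while C4 is a plain terminal methylene. The product `C=CC[N:5]1[CH2:9][C@H:1](C(F)(F)F)[CH2:4][O:6]1` is a saturated ring in which the trifluoromethyl group stands on the carbon next to C9. To get there, C9-C1 forms and O6-C4 forms, while C9-N5 drops to a single bond and C1-C4 drops to a single bond. At the exo transition state the reacting atoms make up a ring of five atoms.

The forecaster reasoned that the trifluoromethyl group should make the alkene a better acceptor toward the dipole. It thought that this help would be weaker than that of a carbonyl group, and it guessed the barrier from that. For the reaction energy, the forecaster argued that the trade of two pi bonds for two sigma bonds should release much energy, and that the weak nitrogen-oxygen bond kept in the ring would moderate the release.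

How high the saddle point lies depends on what is being quoted, and a convention is needed: energies are given in electronic energy at ωB97M-V/def2-TZVP//B3LYP-D3(BJ)/def2-SVP in the gas phase, unless something else is named, and a barrier is counted from the separated molecules. For the exo saddle point the calculation gives a barrier in electronic energy above the separated molecules at ωB97M-V/def2-TZVP//B3LYP-D3(BJ)/def2-SVP in the gas phase that comes to 8.2 kcal/mol. On the height of the climb, the blind forecast of 14.0 kcal/mol for the barrier in electronic energy above the separated molecules at ωB97M-V/def2-TZVP//B3LYP-D3(BJ)/def2-SVP in the gas phase was 5.8 kcal/mol too high. The ring closure comes with a -37.6 kcal/mol reaction energy in electronic energy between the separate, relaxed molecules of the two sides at ωB97M-V/def2-TZVP//B3LYP-D3(BJ)/def2-SVP in the gas phase. The blind forecast of -33.0 kcal/mol for the reaction energy in electronic energy between the separate, relaxed molecules of the two sides at ωB97M-V/def2-TZVP//B3LYP-D3(BJ)/def2-SVP in the gas phase was 4.6 kcal/mol too high.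

The starting point of the count is the next setting to vary. The two partners form a complex on their way to the saddle point, and counting from it yields a barrier in electronic energy above the complex of the two partners at ωB97M-V/def2-TZVP//B3LYP-D3(BJ)/def2-SVP in the gas phase that comes to 13.5 kcal/mol. At the level of the geometries themselves, counted from the complex of the two partners the barrier in electronic energy at B3LYP-D3(BJ)/def2-SVP in the gas phase is 7.9 kcal/mol higher than counted from the separated molecules. The depth of the complex is no sharp number here: in a double-zeta basis close partners borrow each other's basis functions, and that lowers both the complex and the transition state by a few kcal/mol against the separated molecules.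

The level of theory comes next, with the geometries kept as they are. On the geometries optimised at B3LYP-D3(BJ)/def2-SVP, the saddle point's and those of the minima on both sides, the barrier in electronic energy above the separated molecules in the gas phase comes to 3.1 kcal/mol at B3LYP-D3(BJ)/def2-SVP, 8.5 kcal/mol at B3LYP-D3(BJ)/def2-TZVP, 10.3 kcal/mol at ωB97X-D/def2-TZVP and 8.2 kcal/mol at ωB97M-V/def2-TZVP. As shifts against the geometry's own level, set against B3LYP-D3(BJ)/def2-SVP, B3LYP-D3(BJ)/def2-TZVP//B3LYP-D3(BJ)/def2-SVP raises the barrier, counted from the separated molecules, by 5.4 kcal/mol, both in electronic energy in the gas phase. Likewise, set against B3LYP-D3(BJ)/def2-SVP, ωB97X-D/def2-TZVP//B3LYP-D3(BJ)/def2-SVP raises the barrier, counted from the separated molecules, by 7.2 kcal/mol, both in electronic energy in the gas phase.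

The medium is the remaining setting. For acetonitrile, going from the gas phase to a conductor-like polarizable continuum model of acetonitrile at B3LYP-D3(BJ)/def2-SVP, in electronic energy, raises the barrier, counted from the separated molecules, by 2.7 kcal/mol. With the other model of the same solvent, going from the gas phase to the SMD (solvation model based on density) continuum model of acetonitrile at B3LYP-D3(BJ)/def2-SVP, in electronic energy, raises the barrier, counted from the separated molecules, by 1.5 kcal/mol. For toluene, going from the gas phase to a conductor-like polarizable continuum model of toluene at B3LYP-D3(BJ)/def2-SVP, in electronic energy, raises the barrier, counted from the separated molecules, by 1.4 kcal/mol. Finally, going from the gas phase to the SMD (solvation model based on density) continuum model of toluene at B3LYP-D3(BJ)/def2-SVP, in electronic energy, moves the barrier, counted from the separated molecules, by 0.9 kcal/mol, which counts as about the same.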